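Look at the board: `C/[N:3]=[N:5]/O.N[CH:4]=[O:12]>>C[N:3]1[N:5](O)[O:12][CH:4]1N` and, next to it, `C/[C:2](C(N)=O)=[C:9](/[OH:8])[CH2:6]C>>[H]/[O+:8]=[C-:9]\[C:2](C)(C(N)=O)[CH2:6]C`. Call them the first reaction and the second reaction, in that order. They share no molecule, so you read each drawing by itself and set the two next to each other afterwards.

Turn to the first reaction. Two molecules go in. One is `C/[N:3]=[N:5]/O`: a methyl group sits on N3, N3 is joined to N5 by a double bond, and N5 bears a hydroxyl group. The other is `N[CH:4]=[O:12]`, formamide: C4 bears an amino group and one hydrogen and is joined to O12 by a double bond. So each partner brings one double bond, a nitrogen-nitrogen one and a carbon-oxygen one. What happens to them? Each end of one double bond is joined to one end of the other. N3-C4 forms, and N5-O12 forms. N5-N3 drops to a single bond, and C4-O12 drops to a single bond too. Nothing is split off, and every atom that went in is found again in `C[N:3]1[N:5](O)[O:12][CH:4]1N`. The product is a ring of four atoms, two nitrogens, one oxygen and one carbon, and there was no ring at the start. The methyl, hydroxyl and amino groups stay on the atoms that bore them, now as substituents on that ring. At the saddle point the reacting atoms form a ring of four atoms, and the two molecules are one structure there.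

All barriers here stand at ωB97M-V/def2-TZVP on geometries from B3LYP-D3(BJ)/def2-SVP in the gas phase; the first reaction's barriers are counted from the separated molecules, the second's from the minimum at the reactant end of the path. Zero-point and thermal terms come from a frequency calculation at B3LYP-D3(BJ)/def2-SVP, at 298.15 K. The barrier of the first reaction, kind by kind, in kcal/mol: 75.9 (electronic energy), 76.8 (with zero-point energy), 75.9 (enthalpy), 88.8 (free energy, harmonic, 1 atm), 87.1 (free energy, low modes after Grimme, 1 M).

Now the second reaction. One molecule goes in, `C/[C:2](C(N)=O)=[C:9](/[OH:8])[CH2:6]C`. Its centre is the double bond between C2 and C9. C2 bears a methyl group and a primary amide group. C9 bears the hydroxyl group with O8 and an ethyl group, which is attached through its methylene carbon C6. What changes? The ethyl group moves from one end of the double bond to the other. C6-C9 breaks, and C6-C2 forms. C9-C2 drops to a single bond, and C9-O8 rises to a double bond. Read the result in `[H]/[O+:8]=[C-:9]\[C:2](C)(C(N)=O)[CH2:6]C`. C2 now has four carbon neighbours: the methyl group, the amide carbon, C6 and C9. C9 is left with two neighbours, C2 and O8, and is drawn with a negative formal charge; O8 keeps its hydrogen and is drawn with a positive one. There is no ring at the start or at the end, and one molecule ends as one molecule. At the saddle point three of the four labelled atoms form a ring, and one bond that changes lies outside it.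

From electronic energy to free energy, the second reaction's barrier in kcal/mol reads 90.7 (electronic energy), 88.6 (zero-point energy added), 88.4 (enthalpy), 89.3 (free energy, harmonic, 1 atm), 89.1 (free energy, low modes after Grimme, 1 M). Moving the standard state from 1 atm to 1 M lowers the free-energy barrier by 1.9 kcal/mol at 298.15 K (RT ln 24.46) where two molecules become one saddle point, as in the first reaction, and leaves it as it is where one species goes in, as in the second reaction. The low modes' treatment after Grimme moves the first reaction's barrier by about +0.1 and the second's by about -0.2 kcal/mol in the last step, apart from the standard state.

Put the drawings next to each other. In both, a double bond between two labelled atoms ends as a single bond. In both, a hydroxyl group sits on one end of that double bond and keeps its hydrogen throughout. In both, an amino nitrogen stands next to a carbon-oxygen double bond at the start; in the ring closure that double bond is one of the two that react, in the ethyl shift the amide group is a bystander. The differences are many. The ring closure makes two new bonds, one from nitrogen to carbon and one from nitrogen to oxygen, and breaks none. The ethyl shift makes one carbon-carbon bond and breaks another. One product is a neutral ring, the other an open chain drawn with two formal charges. On the count of molecules and the part of hydrogen, two molecules go into the first reaction, one into the second reaction; in neither is a hydrogen among the atoms whose bonds form or break.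

With the ring closure from two partners on one side and the ethyl shift within one molecule on the other, in electronic energy the second reaction's barrier is the higher by 14.8 kcal/mol, in free energy (low modes after Grimme, 1 M) by 2.0 kcal/mol: the gap has shrunk by 12.8 kcal/mol. Take next the two partners that are one structure at the saddle point, and the single molecule that is one structure at its own: going from enthalpy to free energy (harmonic, 1 atm) moves the first reaction's barrier by +12.9 and the second reaction's by +0.9 kcal/mol: the first reaction's step is the higher by 12.0 kcal/mol. Where N3-C4 forms and N5-O12 forms, two molecules are tied into one structure. Of the first reaction's step of +12.9 kcal/mol from enthalpy to free energy (harmonic, 1 atm), translation gives +10.6, rotation +5.1, the vibrations -2.8 kcal/mol. C6-C9 breaks and C6-C2 forms inside one molecule, which goes in whole and is whole at its saddle point. The second reaction's step from enthalpy to free energy (harmonic, 1 atm), +0.9 kcal/mol, by its parts: 0.0 from translation, +0.1 from rotation, +0.8 kcal/mol from vibrations. Side by side, of the two steps from enthalpy to free energy, the motion of whole molecules (translation and rotation) gives +15.7 in the first reaction and +0.1 kcal/mol in the second reaction: in the first reaction the vibrations give back a part of what the lost motion costs. As in 100 of 100 pairs of this kind, the reaction from two molecules has the higher step from enthalpy to free energy. Where two molecules must meet, the saddle point has less freedom of motion than the separate molecules; the entropy lost, times the temperature, adds to the free-energy barrier. Back to the ring closure and the ethyl shift for one remaining comparison: adding zero-point energy moves the second reaction's barrier by -2.1 and the first reaction's by +0.9 kcal/mol: the second reaction's step is the lower by 3.0 kcal/mol.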